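Start with what the drawing itself can vouch for: `C[C:9]1(C)[CH:4]=[C:7](c2c(F)c(F)c(F)c(F)c2F)[CH:2]=[CH:5][S:8]1>>C[C:9](C)=[CH:4]/[C:7](c1c(F)c(F)c(F)c(F)c1F)=[CH:2]\[CH:5]=[S:8]`. On the left, C9 carries two methyl groups and is bonded to S8 and C4. C7 carries a pentafluorophenyl group, while C4, C2 and C5 each carry one hydrogen. The ring as drawn has six atoms: S8, C9, C4, C7, C2 and C5.

What must happen for the right side to appear? S8-C9 breaks. S8-C5 rises to a double bond, C9-C4 rises to a double bond, and C7-C2 rises to a double bond. C4-C7 drops to a single bond, and C2-C5 drops to a single bond. The step drawn here, read from left to right, is a six-electron ring opening of a 2H-thiopyran, in which the bond from sulfur to the saturated ring carbon breaks, to an open-chain thiocarbonyl compound with a cis middle double bond.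

A sceptic next asks where the structures came from. The saddle point and the minima on both sides were optimised at B3LYP-D3(BJ)/def2-SVP, and each other level named here is a single point on those structures. The drawing leaves the energies open. How high is the barrier? How much does that number depend on the level? In which direction does each level shift it?

On what terms is a height to be counted? Barriers are counted from the reactant at its lowest located minimum; unless something else is named they are given in electronic energy, in the gas phase, at B3LYP-D3(BJ)/def2-SVP.

Begin with the level whose name differs from the geometry's own in the basis set alone: set against B3LYP-D3(BJ)/def2-SVP, B3LYP-D3(BJ)/6-31G(d)//B3LYP-D3(BJ)/def2-SVP moves the barrier, counted from the reactant at its lowest located minimum, by 0.8 kcal/mol, which counts as about the same, both in electronic energy in the gas phase. The remaining level differs in both functional and basis set: set against B3LYP-D3(BJ)/def2-SVP, ωB97X-D/def2-TZVP//B3LYP-D3(BJ)/def2-SVP raises the barrier, counted from the reactant at its lowest located minimum, by 7.0 kcal/mol, both in electronic energy in the gas phase.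

A shift is a difference, and the reader still has to know the heights themselves. Keeping the structures of the saddle point and of the minima on both sides as B3LYP-D3(BJ)/def2-SVP gave them, the barrier in electronic energy above the reactant at its lowest located minimum in the gas phase is 23.5 kcal/mol at B3LYP-D3(BJ)/def2-SVP, 22.7 kcal/mol at B3LYP-D3(BJ)/6-31G(d) and 30.5 kcal/mol at ωB97X-D/def2-TZVP.

One question remains: how does the open chain stand against the ring? The step as drawn has a reaction energy in electronic energy between the separate, relaxed molecules of the two sides at B3LYP-D3(BJ)/def2-SVP in the gas phase that comes to 15.4 kcal/mol. Next to it stands a reaction energy in electronic energy between the separate, relaxed molecules of the two sides at B3LYP-D3(BJ)/6-31G(d)//B3LYP-D3(BJ)/def2-SVP in the gas phase that comes to 13.1 kcal/mol. Third comes a reaction energy in electronic energy between the separate, relaxed molecules of the two sides at ωB97X-D/def2-TZVP//B3LYP-D3(BJ)/def2-SVP in the gas phase that comes to 17.2 kcal/mol.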